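`CC(=O)[N-:2]/[N+:7](C)=[N:1]/C.CCOC(=O)[C:3]#[CH:9]`

As drawn, an acetyl group sits on N2, a methyl group on N7 and another on N1, an ethyl ester group on C3, and a hydrogen on C9: `CC(=O)[N-:2]/[N+:7](C)=[N:1]/C.CCOC(=O)[C:3]#[CH:9]>>CCOC(=O)[C:3]1=[CH:9][N:2](C(C)=O)[N:7](C)[N:1]1C`.

The step drawn here, read from left to right, is a 1,3-dipolar cycloaddition of an azimine to an alkyne.

What is each molecule on the left? The azimine `C/[N:1]=[N+:7](\C)[N-:2]C(C)=O` is an open chain of three nitrogens, in the order N2, N7, N1. N2 carries the formal negative charge, N7 carries the formal positive charge, and N1-N7 is drawn as a double bond. The alkyne `[CH:9]#[C:3]C(=O)OCC` has its triple bond between C3 and C9. C9 is the terminal carbon, and the carbonyl carbon of the ester is bonded directly to C3.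

What stands on the right? The product `CCOC(=O)C1=CN(C(C)=O)N(C)N1C` is one neutral molecule with a ring of five atoms: three nitrogens in a row and two carbons. None of its atoms carries a formal charge as drawn.

Which end of the chain meets which carbon? Two bonds form. N1-C3 joins the methyl-bearing end of the chain to the ester-bearing carbon, and N2-C9 joins the acetyl-bearing end to the carbon with the hydrogen.

What becomes of the multiple bonds? No bond breaks as drawn. N1-N7 drops to a single bond, and C3-C9, a triple bond on the left, is a double bond in the ring on the right.

The comparison is of electronic energies in the gas phase; both levels are run on one set of geometries, from B3LYP-D3(BJ)/def2-SVP; by reaction energy is meant the difference between the separate, relaxed molecules of the two sides.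

The reaction energy of this step is -74.2 kcal/mol at B3LYP-D3(BJ)/def2-SVP, -63.7 kcal/mol at B3LYP-D3(BJ)/def2-TZVP; that is a shift of +10.5 kcal/mol.

For this class (413 counted steps), the same change of level shifts the reaction energy by +9.5 kcal/mol in the median, by +7.8 kcal/mol to +11.4 kcal/mol in eight of ten; among those counted, this step lies inside that span.

For a further step of this class, the class's rule gives that step's reaction energy at B3LYP-D3(BJ)/def2-TZVP as the one at B3LYP-D3(BJ)/def2-SVP plus 9.5 kcal/mol, allowing 1.9 kcal/mol (how far that span reaches from its median); that margin is on the change of level alone.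

Applied to this step, the rule turns -74.2 kcal/mol into -64.7 kcal/mol (plus 9.5 kcal/mol); at B3LYP-D3(BJ)/def2-TZVP the calculation gives -63.7 kcal/mol; the two values lie 1.0 kcal/mol apart, inside the margin.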